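The ring in which the bonds change belongs to this reaction, `FC(F)(F)c1ccc([N:7]=[N+:5]=[N-:8])cc1.C[C:6]#[C:2]CO>>C[c:6]1[n:7](-c2ccc(C(F)(F)F)cc2)[n:5][n:8][c:2]1CO`, and at the saddle point it holds five reacting atoms: N7, N5 and N8 from one molecule, C6 and C2 from the other.

As drawn, from left to right, this step is a 1,3-dipolar cycloaddition of an azide to an alkyne.

What is the first molecule? It is an aryl azide, `[N-:8]=[N+:5]=[N:7]c1ccc(C(F)(F)F)cc1`. Its benzene ring carries two groups para to each other: the azide chain and a trifluoromethyl group. The chain runs N7, N5, N8. N7 is the atom joined to the benzene ring, N5 stands in the middle with a formal positive charge, and N8 stands at the end with a formal negative charge.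

What is the second? It is an alkyne with an alcohol group, `C[C:6]#[C:2]CO`. C6 and C2 are joined by the triple bond. C6 carries a methyl group, and C2 carries a hydroxymethyl group.

Which new bonds does the drawing call for? Two bonds form: N7-C6 and N8-C2. Each end atom of the azide chain is joined to one carbon of the triple bond: N7 to the carbon with the methyl group, N8 to the carbon with the hydroxymethyl group.

What of the bonds already there? N7-N5 and N5-N8 are drawn as double bonds in the azide, and C6-C2 as the triple bond of the alkyne. All three stay in place as bonds of the new ring. Every atom of both molecules stands in the product.

What is new in the product? `C[c:6]1[c:2](CO)[n:8][n:5][n:7]1-c1ccc(C(F)(F)F)cc1` holds a five-membered triazole ring, and it carries no formal charge. The aryl group now stands on a ring nitrogen, N7, with the methyl group on the neighbouring ring carbon, C6.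

Counted from the separated molecules; in this class two molecules meet at the saddle point; all at B3LYP-D3(BJ)/def2-SVP, geometries and harmonic frequencies too, as ideal gases at 298.15 K and 1 atm each. From electronic to Gibbs free energy a barrier adds three changes: zero-point energy, thermal enthalpy, and entropy times minus the temperature. The barrier goes from 12.3 kcal/mol in electronic energy to 26.5 kcal/mol in free energy: by +14.2 kcal/mol. The entropy term alone comes to +13.7 kcal/mol: at the saddle point two molecules move as one unit, and free motion has turned into vibration. Four in five of 132 counted reactions of the class show a correction from +11.5 kcal/mol to +14.1 kcal/mol, median +12.4 kcal/mol; here it lies over that range. For a further reaction of the class: its electronic barrier plus 12.4 kcal/mol, margin 1.7 kcal/mol: enough in at least four of five counted reactions. 12.3 kcal/mol plus 12.4 kcal/mol makes 24.7 kcal/mol; computed: 26.5 kcal/mol; the gap, 1.8 kcal/mol, lies outside the margin. With the geometries unchanged, a better level, ωB97M-V/def2-TZVP, gives this step an electronic barrier of 19.3 kcal/mol.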